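What barrier, what lengths of the two forming bonds and what kind of transition state belong to the step `Cl/[CH:5]=[CH:1]/[CH:3]=[O:4].CO[C:7](C)=[CH2:6]>>CO[C@@:7]1(C)[O:4][CH:3]=[CH:1][C@H:5](Cl)[CH2:6]1`?

The forecaster could see the structures, the bonds that change, the level, the medium and what was asked, and it could see no number of the calculation. As drawn, from left to right, this step is a hetero-Diels-Alder reaction of a heterodiene with an alkene. Partner A is `[O:4]=[CH:3]/[CH:1]=[CH:5]/Cl`, which bears C1, C3, O4 and C5, and partner B is `[CH2:6]=[C:7](C)OC`, which bears C6 and C7. Partner A carries the chlorine on C5 and the carbonyl oxygen O4 at the other end of its chain. In partner B, C6 is the methylene end, and C7 carries the methoxy and methyl groups. The drawing joins C5 to C6 and O4 to C7, so a ring of six atoms closes. In the product, C1-C3 rises to a double bond, while C5-C1, C3-O4 and C6-C7 each drop to a single bond.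

From these structures the forecaster reasoned that partner A would act as the electron-poor part and partner B as the electron-rich part. It reasoned that C6 would be the nucleophilic end of partner B and that C7 would be the end with cationic character. The forecaster expected charge to flow from partner B to partner A through C5-C6, so C5-C6 should be the bond to form first. The forecaster argued that O4-C7 could stay behind since the methoxy oxygen would stabilise the positive charge on C7. One would expect C5-C6 to be partly formed at the transition state and O4-C7 to remain a long contact that has hardly begun to bond. The forecaster assumed that a barrier counted from the complex would still include the entropic cost of tightening into the cyclic transition state. The forecaster concluded that a partly formed carbon-carbon bond and a hardly begun carbon-oxygen bond would mean an early transition state.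

The answer now turns to the calculation. Energies are given in free energy (harmonic, 1 atm) at PBE0-D3(BJ)/def2-TZVP//B3LYP-D3(BJ)/def2-SVP in the gas phase and a barrier is counted from the complex of the two partners, unless something else is named. This step's numbers are for its endo transition state. Endo and exo go by the alkene's methyl group here, and not by its ether group. The energy account opens with the price of deforming the molecules: the calculation finds 17.2 kcal/mol of electronic energy to distort partner A into its transition-state shape at B3LYP-D3(BJ)/def2-SVP in the gas phase and 14.7 kcal/mol of electronic energy to distort partner B into its transition-state shape at B3LYP-D3(BJ)/def2-SVP in the gas phase. Opposing them stands an electronic interaction energy of -20.0 kcal/mol between the two distorted partners at the transition state at B3LYP-D3(BJ)/def2-SVP in the gas phase. Across the levels, on the geometries optimised at B3LYP-D3(BJ)/def2-SVP, the saddle point's and those of the minima on both sides, the barrier in free energy (harmonic, 1 atm) above the complex of the two partners in the gas phase comes to 20.0 kcal/mol at B3LYP-D3(BJ)/def2-SVP, 22.0 kcal/mol at B3LYP/6-31G(d), 18.9 kcal/mol at B3LYP-D3(BJ)/6-31G(d), 23.6 kcal/mol at ωB97M-V/def2-TZVP and 18.3 kcal/mol at PBE0-D3(BJ)/def2-TZVP. The blind forecast of 22.0 kcal/mol for the barrier in free energy (harmonic, 1 atm) above the complex of the two partners at PBE0-D3(BJ)/def2-TZVP//B3LYP-D3(BJ)/def2-SVP in the gas phase was 3.7 kcal/mol too high.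

The geometry of the saddle point is the next question. The optimised structure has C5-C6 at 1.99 Å at the transition state, and the forecast of 2.12 Å for C5-C6 was 0.13 Å too long, which counts as a hit. For the carbon-oxygen bond it shows O4-C7 at 2.56 Å; the forecast of 2.62 Å for O4-C7 was 0.06 Å too long, which counts as a hit. The ring closes with C5-C6 at 1.53 Å at the product end of the path and O4-C7 at 1.44 Å. The path ends with a -28.2 kcal/mol reaction energy in free energy (harmonic, 1 atm) between the minima at the two ends of the path at PBE0-D3(BJ)/def2-TZVP//B3LYP-D3(BJ)/def2-SVP in the gas phase.

The remaining question is the look of the transition state. By bond order is meant the Wiberg bond order in the IAO basis, by charge the IAO charge, at B3LYP-D3(BJ)/def2-SVP. The saddle point carries a C5-C6 bond order of 0.51 at the transition state and an O4-C7 bond order of 0.11. C5-C6 stands at 50% of its change in bond order, and O4-C7 stands at 12% of its change in bond order. On average the two forming bonds stand at 31% of their change in bond order. The pair of forming bonds comes with a synchronicity of 0.40 at the transition state. The blind forecast that the transition state would be early holds: the saddle point is early.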